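Three bonds to settle in `N#C[C:2]#[CH:4].C[S:6][OH:5]>>C[S@:6]([C:2](C#N)=[CH2:4])=[O:5]`: C4-H5 forms, C2-S6 forms, O5-H5 breaks. I read the left side. In `C[S:6][OH:5]`, H5 is bonded to O5, O5 is bonded to S6, and S6 carries a methyl group. In `N#C[C:2]#[CH:4]`, C2 carries the cyano group and C4 is the terminal alkyne carbon. Now the right side. S6 holds C2, the methyl group and O5. S6-O5 rises to a double bond. C4-C2 is triple on the left and double on the right. So H5 passes from O5 to C4, and S6 gains a bond to C2.

The step drawn here, read from left to right, is a syn addition of a sulfenic acid to an alkyne over five centres, giving the vinyl sulfoxide.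

I commit to this step and ask three things. How high is its saddle point above the two molecules? What reaction energy separates the two sides? How far does each number differ from level to level?

The level is B3LYP-D3(BJ)/def2-SVP in the gas phase, the energies are given in electronic energy and a barrier is counted from the separated molecules, unless something else is named. The saddle point and the minima on both sides were optimised at B3LYP-D3(BJ)/def2-SVP, and every other level here is a single point on those geometries.

I start at the geometry's own level. The calculation gives a 5.1 kcal/mol barrier at B3LYP-D3(BJ)/def2-SVP in the gas phase, in electronic energy, above the separated molecules. For the step as a whole, I have a reaction energy of -27.0 kcal/mol at B3LYP-D3(BJ)/def2-SVP in the gas phase, in electronic energy, between the separate, relaxed molecules of the two sides.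

Now I keep this functional and change the basis set. The saddle point comes with a 6.0 kcal/mol barrier at B3LYP-D3(BJ)/6-31G(d)//B3LYP-D3(BJ)/def2-SVP in the gas phase, in electronic energy, above the separated molecules. The two sides stand at a reaction energy of -32.1 kcal/mol at B3LYP-D3(BJ)/6-31G(d)//B3LYP-D3(BJ)/def2-SVP in the gas phase, in electronic energy, between the separate, relaxed molecules of the two sides. From B3LYP-D3(BJ)/def2-SVP to B3LYP-D3(BJ)/6-31G(d)//B3LYP-D3(BJ)/def2-SVP the barrier, counted from the separated molecules, moves by 0.9 kcal/mol: the two values count as about the same; both barriers are in electronic energy in the gas phase.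

I go back to the basis set of the geometry's level and change the functional. Here I find a 2.7 kcal/mol barrier at PBE0-D3(BJ)/def2-SVP//B3LYP-D3(BJ)/def2-SVP in the gas phase, in electronic energy, above the separated molecules. The step carries a reaction energy of -31.7 kcal/mol at PBE0-D3(BJ)/def2-SVP//B3LYP-D3(BJ)/def2-SVP in the gas phase, in electronic energy, between the separate, relaxed molecules of the two sides. From B3LYP-D3(BJ)/def2-SVP to PBE0-D3(BJ)/def2-SVP//B3LYP-D3(BJ)/def2-SVP the barrier, counted from the separated molecules, falls by 2.4 kcal/mol; both barriers are in electronic energy in the gas phase.

One more functional on that basis set. The saddle point now shows a 10.4 kcal/mol barrier at ωB97X-D/def2-SVP//B3LYP-D3(BJ)/def2-SVP in the gas phase, in electronic energy, above the separated molecules. Across the step I read a reaction energy of -26.7 kcal/mol at ωB97X-D/def2-SVP//B3LYP-D3(BJ)/def2-SVP in the gas phase, in electronic energy, between the separate, relaxed molecules of the two sides. From B3LYP-D3(BJ)/def2-SVP to ωB97X-D/def2-SVP//B3LYP-D3(BJ)/def2-SVP the barrier, counted from the separated molecules, rises by 5.3 kcal/mol; both barriers are in electronic energy in the gas phase.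

I hold that functional and change the basis set once again. The calculation has a 13.9 kcal/mol barrier at ωB97X-D/6-311+G(d,p)//B3LYP-D3(BJ)/def2-SVP in the gas phase, in electronic energy, above the separated molecules. The two sides come to a reaction energy of -25.6 kcal/mol at ωB97X-D/6-311+G(d,p)//B3LYP-D3(BJ)/def2-SVP in the gas phase, in electronic energy, between the separate, relaxed molecules of the two sides. From B3LYP-D3(BJ)/def2-SVP to ωB97X-D/6-311+G(d,p)//B3LYP-D3(BJ)/def2-SVP the barrier, counted from the separated molecules, rises by 8.8 kcal/mol; both barriers are in electronic energy in the gas phase.

One level remains. The saddle point stands at an 11.1 kcal/mol barrier at ωB97M-V/def2-TZVP//B3LYP-D3(BJ)/def2-SVP in the gas phase, in electronic energy, above the separated molecules. For the step I write down a reaction energy of -33.4 kcal/mol at ωB97M-V/def2-TZVP//B3LYP-D3(BJ)/def2-SVP in the gas phase, in electronic energy, between the separate, relaxed molecules of the two sides. From B3LYP-D3(BJ)/def2-SVP to ωB97M-V/def2-TZVP//B3LYP-D3(BJ)/def2-SVP the barrier, counted from the separated molecules, rises by 6.0 kcal/mol; both barriers are in electronic energy in the gas phase.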